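`O=[N+]([O-])c1ccc(-c2ccc[c:8]([N+:4]#[C-:9])c2)cc1`

On the reacting ring carbon C8 stands an isocyanide group, with the nitrogen N4 bound to C8 and the carbon C9 at the open end, and the two ring carbons next to C8 each bear a hydrogen: `O=[N+]([O-])c1ccc(-c2ccc[c:8]([N+:4]#[C-:9])c2)cc1>>O=[N+]([O-])c1ccc(-c2ccc[c:8]([C:9]#[N:4])c2)cc1`.

As drawn, from left to right, this step is a rearrangement of an isocyanide to a nitrile.

The reactant is built from two benzene rings joined by a single carbon-carbon bond. The ring that holds C8 carries the other ring at the position meta to C8, with one ring carbon standing between the two substituted positions. The second ring bears a nitro group para to the link between the rings. That group, both rings and the link are drawn unchanged on the two sides of the arrow, and reactant and product hold the same atoms.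

In the reactant N4 has two neighbours, C8 and C9. N4 carries a formal positive charge, C9 carries a formal negative charge, and a triple bond joins these two atoms. C9 has N4 as its one neighbour. Two bonds change in this step, and both of them involve C8: the C8-N4 bond breaks, and the C8-C9 bond forms. The triple bond between N4 and C9 is drawn on both sides of the arrow.

In the product C8 bears C9 through the new bond, C9 stands between C8 and N4, N4 is the terminal atom of the triple bond, and the formal charges on N4 and C9 are gone.

The geometries come from B3LYP-D3(BJ)/def2-SVP; the barriers, electronic energies in the gas phase, count from the reactant at its lowest located minimum.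

At B3LYP/def2-SVP this step's barrier is 41.9 kcal/mol, at B3LYP-D3(BJ)/def2-SVP 42.2 kcal/mol: a move by +0.3 kcal/mol.

That move has a median of +0.2 kcal/mol in its class (192 steps computed alike) and runs from -0.1 kcal/mol to +0.4 kcal/mol in eight of ten: this step lies inside that span.

A small median move, +0.2 kcal/mol: on a next step of this class computed alike allow for 0.3 kcal/mol around the barrier at B3LYP/def2-SVP with the median added: so near the sum came to the barrier at B3LYP-D3(BJ)/def2-SVP in eight of ten or more of these steps.

On this step itself 41.9 kcal/mol with the median added gives 42.1 kcal/mol, 0.1 kcal/mol from the 42.2 kcal/mol at B3LYP-D3(BJ)/def2-SVP: within that allowance.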